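Student: In `COC(=O)C[C:9]#[N+:1][S-:5].C/[CH:6]=[CH:7]\C=O>>COC(=O)C[C:9]1=[N:1][S:5][C@@H:6](C)[C@H:7]1C=O`, which bonds have to be made, how high is the barrier, and how far does it move between two kinds of calculation?

Tutor: Two bonds have to be made, C9-C7 and S5-C6. Two further bonds change order: C9-N1, drawn triple, drops to a double bond, and C7-C6 drops to a single bond. As drawn, from left to right, this step is a 1,3-dipolar cycloaddition of a nitrile sulfide to an alkene.

The nitrile sulfide is `COC(=O)C[C:9]#[N+:1][S-:5]`. Its reacting part is the chain of three atoms C9, N1 and S5: C9 is joined to N1 by the triple bond, and N1 is joined to S5 by a single bond. N1 carries the formal positive charge and S5 the formal negative charge, and S5 is terminal, bonded to N1 alone. C9 bears a methylene group, and that methylene group leads on to a methyl ester.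

The alkene is `C/[CH:6]=[CH:7]\C=O`. Its double bond runs between C6 and C7, and each of these two carbons bears one hydrogen. C6 also bears a methyl group and C7 an aldehyde group, and these two groups stand cis across C6-C7 as drawn.

The two ends of the chain bond to the two alkene carbons: C9 bonds to C7, the carbon with the aldehyde group, and S5 bonds to C6, the carbon with the methyl group. The product `COC(=O)C[C:9]1=[N:1][S:5][C@@H:6](C)[C@H:7]1C=O` has a new five-membered ring, closed through C9, N1, S5, C6 and C7. The formal charges are gone, and C6 and C7 are now stereocentres.

Electronic energies in the gas phase, barriers from the complex of the two partners; both levels on geometries from B3LYP-D3(BJ)/def2-SVP. Counted from the separated molecules this step's barrier at M06-2X/def2-TZVP is 2.6 kcal/mol: the two first bind to a complex 10.7 kcal/mol below them, and it is from that complex that the climb to the saddle point starts; so the barriers here count from it. This step's barrier is 13.3 kcal/mol at M06-2X/def2-TZVP and 12.3 kcal/mol at ωB97M-V/def2-TZVP: it moves by -1.0 kcal/mol. The 667 steps of its class computed alike show -0.9 kcal/mol in the median for that change, eight of ten between -1.5 kcal/mol and -0.3 kcal/mol: this step lies inside that span. Add the class's median to a barrier at M06-2X/def2-TZVP: in eight of ten or more of these steps the sum lay within 0.6 kcal/mol of the barrier at ωB97M-V/def2-TZVP; on a next step of the class allow for as much. For this step too the sum came within the allowance: 12.4 kcal/mol, 0.1 kcal/mol from its barrier at ωB97M-V/def2-TZVP; without the median added the miss is 1.0 kcal/mol; this step is itself among the 667 steps counted.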